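`CN(C)[C@H]1C[C@H:9]2[CH:3]=[N:2][C@:1]1(C)[N:5]=[N:7]2`

C1 carries a methyl group and C9 a single hydrogen in the bicyclic reactant of `CN(C)[C@H]1C[C@H:9]2[CH:3]=[N:2][C@:1]1(C)[N:5]=[N:7]2>>CN(C)[C@H]1C[CH:9]=[CH:3][N:2]=[C:1]1C.[N:7]#[N:5]`. As drawn, from left to right, this step is a retro-Diels-Alder loss of dinitrogen from the bicyclic adduct of an azine and an alkene. The ring carbon next to C1 bears a dimethylamino group and a hydrogen, and a methylene group links that carbon to C9. C1 and C9 are the two bridgeheads, and three bridges of two atoms each join them: N2 and C3, doubly bonded to each other; N5 and N7, also doubly bonded; and the two saturated carbons just named. On one side C1 holds N2 and N5, on the other C9 holds C3 and N7. C1-N5 and N7-C9 break in the same step, and N5 and N7 leave as dinitrogen, `N#N`, with a triple bond between them. What remains is `C[C:1]1=[N:2][CH:3]=[CH:9]C[C@@H]1N(C)C`, a six-membered ring containing N2, in which C1-N2 rises to a double bond, C9-C3 rises to a double bond and C3-N2 drops to a single bond. C1 now carries its methyl group on the double bond to N2, while C3 and C9 each carry one hydrogen on theirs. On geometries from B3LYP-D3(BJ)/def2-SVP throughout: electronic energies in the gas phase, with barriers from the reactant at its lowest located minimum. 6.6 kcal/mol at B3LYP-D3(BJ)/def2-SVP, 5.2 kcal/mol at B3LYP-D3(BJ)/def2-TZVP: this step's barrier moves by -1.4 kcal/mol between the two. For that change the class's median is -1.3 kcal/mol over 376 steps computed alike; eight of ten lie between -1.5 kcal/mol and -1.1 kcal/mol; this step lies inside that span. For a next step computed alike expect the barrier at B3LYP-D3(BJ)/def2-TZVP within 0.2 kcal/mol of its barrier at B3LYP-D3(BJ)/def2-SVP plus the class's median: it held in eight of ten or more of these steps. Two distances for this step: 1.4 kcal/mol between its barriers at B3LYP-D3(BJ)/def2-SVP and at B3LYP-D3(BJ)/def2-TZVP as they stand, 0.1 kcal/mol once the median is added (5.3 kcal/mol): the latter is within the allowance. This step is itself among the 376 steps counted.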